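The bonds to be made, and the bonds whose order changes, are named here by the atom labels of the reaction as drawn: `Fc1ccc([N:6]=[N+:8]=[N-:3])cc1.C[C:9]#[C:4]Br>>C[c:9]1[n:3][n:8][n:6](-c2ccc(F)cc2)[c:4]1Br`. As drawn, from left to right, this step is a 1,3-dipolar cycloaddition of an azide to an alkyne. Two new bonds are needed: N6-C4 forms, and N3-C9 forms. Three bonds already present change their order between the left side and the right: N6-N8, N8-N3 and C4-C9. No bond is drawn as broken outright, and every atom of the two reactants is found in the one product. In the azide, N6 carries a benzene ring whose para position bears fluorine. N6 is joined to N8, and N8 to the terminal atom N3, with double bonds drawn at N6-N8 and N8-N3; N8 bears a formal positive charge and N3 a formal negative charge. In the alkyne, C9 and C4 are joined by a triple bond; C9 carries a methyl group and C4 carries bromine. The new bonds pair the atoms in one particular way: N6, the nitrogen with the aryl group, bonds to C4, the carbon with bromine, and the terminal nitrogen N3 bonds to C9, the carbon with the methyl group. At the saddle point the reacting atoms form a ring of five atoms. The product is a triazole, a new five-membered ring of three nitrogens and two carbons, closed by N6-C4 and N3-C9; N6 now bears the aryl group and C4, and the formal charges of the azide are gone. Geometries from B3LYP-D3(BJ)/def2-SVP; on them electronic energies in the gas phase, barriers from the separated molecules. 15.3 kcal/mol at B3LYP-D3(BJ)/def2-SVP, 18.4 kcal/mol at B3LYP-D3(BJ)/def2-TZVP: this step's barrier moves by +3.1 kcal/mol between the two. Eight of ten of the 125 steps of its class computed alike show a move between +3.0 kcal/mol and +4.8 kcal/mol, with a median of +3.6 kcal/mol: this step lies inside that span. Add the class's median to a barrier at B3LYP-D3(BJ)/def2-SVP: in eight of ten or more of these steps the sum lay within 1.2 kcal/mol of the barrier at B3LYP-D3(BJ)/def2-TZVP; on a next step of the class allow for as much. Held against this step: the sum, 18.9 kcal/mol, lies 0.5 kcal/mol from the barrier at B3LYP-D3(BJ)/def2-TZVP, 18.4 kcal/mol: inside the allowance.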